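`[N-:8]=[N+:2]=[O:7].c1cncc([C:6]#[CH:1])c1`

On the alkyne, C6 carries the pyridine ring and C1 carries one hydrogen. The other molecule is a chain of three atoms: O7 at one end, N8 at the other, and N2 between them with a positive formal charge, while N8 bears the negative one. Neither O7 nor N8 carries any further group.

Which end of the chain goes to which alkyne carbon? The drawn reaction settles that: `[N-:8]=[N+:2]=[O:7].c1cncc([C:6]#[CH:1])c1>>c1cncc(-[c:6]2[n:8][n:2][o:7][cH:1]2)c1`

The step drawn here, read from left to right, is a 1,3-dipolar cycloaddition of nitrous oxide to an alkyne.

Two bonds form in this step. O7-C1 joins oxygen to the carbon with the hydrogen, and N8-C6 joins the terminal nitrogen to the carbon with the pyridine ring. Read around the product, the new ring runs C6, N8, N2, O7, C1, which makes five atoms. The pyridine ring stays on C6 as a substituent, and none of its own bonds appears among those that form.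

How high is the saddle point between these two ends? What follows is electronic energy at ωB97M-V/def2-TZVP on geometries from B3LYP-D3(BJ)/def2-SVP in the gas phase, with each barrier counted from the separated molecules, wherever nothing else is named. The two separated molecules face a 29.6 kcal/mol barrier above the separated molecules, in electronic energy at ωB97M-V/def2-TZVP//B3LYP-D3(BJ)/def2-SVP in the gas phase.

What does that same saddle point come to when the structures stay as they are and only the level of theory is changed? Here, level after level on the same structures (the saddle point and the minima on both sides, from B3LYP-D3(BJ)/def2-SVP), the barrier in electronic energy above the separated molecules in the gas phase reads 24.1 kcal/mol at B3LYP-D3(BJ)/def2-SVP, 32.7 kcal/mol at M06-2X/def2-TZVP, 30.1 kcal/mol at ωB97X-D/6-311+G(d,p) and 29.6 kcal/mol at ωB97M-V/def2-TZVP.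

How far does each of the other two levels stand from the one that produced the geometries? For the first of them, in electronic energy in the gas phase, the change from B3LYP-D3(BJ)/def2-SVP to M06-2X/def2-TZVP//B3LYP-D3(BJ)/def2-SVP raises the barrier, counted from the separated molecules, by 8.6 kcal/mol. For the second, in electronic energy in the gas phase, the change from B3LYP-D3(BJ)/def2-SVP to ωB97X-D/6-311+G(d,p)//B3LYP-D3(BJ)/def2-SVP raises the barrier, counted from the separated molecules, by 6.0 kcal/mol.

Where does the step lead once the five-membered ring has closed?

The path ends with a reaction energy that comes to -42.4 kcal/mol between the minima at the two ends of the path, in electronic energy at ωB97M-V/def2-TZVP//B3LYP-D3(BJ)/def2-SVP in the gas phase.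

The calculation also has a reaction energy that comes to -40.4 kcal/mol between the minima at the two ends of the path, in electronic energy at B3LYP-D3(BJ)/def2-SVP in the gas phase.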